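Start with what is drawn: `[CH:5]#[N+:6][CH2-:9]` and `[CH2-:9][N+:6]#[C:5]C`, each meeting the same alkene, `[CH2:3]=[CH:1]C(N)=O`. In both reactions C9 is the methylene end, bonded to N6, and N6 is bonded in turn to C5. On the alkene, the amide group sits on C1, and C3 is the bare methylene end. The bonds C5-C3 and C9-C1 form, C5-N6 drops to a double bond, and C3-C1 drops to a single bond. The product is a five-membered ring carrying the amide group. C5 bears a hydrogen in one member and a methyl in the other. The group that varies therefore stands directly on an atom that gains a bond.

The forecaster reasoned that the methyl would feed charge into the dipole and help its attack on the alkene. It expected two costs against that help. The methyl should settle the free dipole, and that gain would be given up as C5 bends toward C3. The methyl would also stand where C3 approaches and burden the forming bond. The forecaster concluded that the hydrogen member would have the lower barrier, and it guessed a size for the gap.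

Unless something else is named, an energy here is an electronic energy at ωB97M-V/def2-TZVP on geometries from B3LYP-D3(BJ)/def2-SVP in the gas phase, and a barrier is counted from the separated molecules. As to the order of the two members, the blind forecast that the hydrogen member would have the lower barrier does not hold: the barrier in electronic energy above the separated molecules at ωB97M-V/def2-TZVP//B3LYP-D3(BJ)/def2-SVP in the gas phase for the methyl member, -0.9 kcal/mol, is lower than that for the hydrogen member, 0.8 kcal/mol. The blind forecast of 1.5 kcal/mol for the gap by which the hydrogen member would lie below the other, both barriers taken in electronic energy above the separated molecules at ωB97M-V/def2-TZVP//B3LYP-D3(BJ)/def2-SVP in the gas phase, came out 3.2 kcal/mol too large. Going from one member to the other, the barrier in electronic energy above the separated molecules at ωB97M-V/def2-TZVP//B3LYP-D3(BJ)/def2-SVP in the gas phase of the methyl member lies 1.7 kcal/mol below that of the hydrogen member.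

Now to the transition states. The methyl stands on C5. The next bond to ask about is C5-C3. The calculation finds that C5-C3 at the transition state of the hydrogen member, 2.31 Å, is shorter than that bond at the transition state of the methyl member, 2.35 Å. The other new bond, C9-C1, starts two atoms away from C5, across N6. In the optimised structures, C9-C1 at the transition state of the methyl member, 2.76 Å, is longer than that bond at the transition state of the hydrogen member, 2.67 Å. Read within each member, C5-C3 at the transition state of the hydrogen member, 2.31 Å, is shorter than C9-C1, 2.67 Å, and C5-C3 at the transition state of the methyl member, 2.35 Å, is shorter than C9-C1, 2.76 Å.

Charges are IAO charges and bond orders are Wiberg bond orders in the IAO basis, at B3LYP-D3(BJ)/def2-SVP. Across the pair, the transition state is early in both members. On C5, the atom that carries the change, the charge on C5 at the transition state of the methyl member, 0.07 e, is more positive than that at the transition state of the hydrogen member, -0.09 e. At the other end, C9 shows a charge of -0.23 e on C9 at the transition state of the hydrogen member, beside a charge of -0.25 e on C9 at the transition state of the methyl member. The two members are about the same in the charge on C3 and the charge on C1, all at the transition state.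

Where the step ends, the reaction energy in electronic energy between the separate, relaxed molecules of the two sides at ωB97M-V/def2-TZVP//B3LYP-D3(BJ)/def2-SVP in the gas phase for the methyl member, -78.9 kcal/mol, is lower than that for the hydrogen member, -76.7 kcal/mol.

Which distance at the transition state goes with the lower barrier in this pair?

In this pair the lower barrier in electronic energy above the separated molecules at ωB97M-V/def2-TZVP//B3LYP-D3(BJ)/def2-SVP in the gas phase goes with the longer C9-C1 distance at the transition state.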